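Follow this step along its path from the two reactants to the ring drawn on the right, and state where its transition state lies and how high its barrier is.

One reactant is `CC(=O)[C:3]#[N+:4][O-:6]`: C3 carries an acetyl group and is triple-bonded to N4, N4 carries the positive formal charge, and O6, bonded to N4, carries the negative formal charge. The other reactant is `C[C:5](C)=[N:8]C(F)(F)F`: C5 carries two methyl groups and is double-bonded to N8, and N8 carries a trifluoromethyl group. The product as drawn is `CC(=O)[C:3]1=[N:4][O:6][C:5](C)(C)[N:8]1C(F)(F)F`, in which C3, N4, O6, C5 and N8 make up a ring of five atoms, with the acetyl group on C3, both methyl groups on C5 and the trifluoromethyl group on N8. This drawing carries no formal charges.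

Setting the two sides against each other, two bonds form. C3-N8 links the carbon bearing the acetyl group to the nitrogen bearing the trifluoromethyl group, and O6-C5 links the oxygen to the carbon bearing the two methyl groups. C3-N4 drops to a double bond, and N8-C5 drops to a single bond.

As drawn, from left to right, this step is a 1,3-dipolar cycloaddition of a nitrile oxide to an imine.

Two things stay open from the drawing: where on the path the transition state lies, and how high it stands. Both call for energies and bond orders. What follows is electronic energy at B3LYP-D3(BJ)/def2-SVP in the gas phase, with each barrier counted from the complex of the two partners, wherever nothing else is named. By bond order is meant the Wiberg bond order in the IAO basis.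

The atoms to watch are C3 and N8, and O6 and C5, the ends of the two new bonds. In the calculation, at 25% of the stretch of the path in which the bonds change, the electronic energy at B3LYP-D3(BJ)/def2-SVP in the gas phase is 14.7 kcal/mol above the complex of the two partners, with C3-N8 at 2.17 Å (bond order 0.21), O6-C5 at 2.38 Å (0.14).

Where does the transition state lie? 34% of the stretch of the path in which the bonds change lies before the transition state. How is it classed by the bond orders? Early or late is judged here by the bond orders: on average the two forming bonds have come 27% of their way at the transition state (early under 40%, late over 60%), which makes it early; the place on the way, in per cent of the stretch, is a second measure.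

How high does it stand? The calculation finds a barrier of 15.6 kcal/mol above the complex of the two partners, in electronic energy at B3LYP-D3(BJ)/def2-SVP in the gas phase. Beside it stands a barrier of 18.2 kcal/mol above the complex of the two partners, in electronic energy at ωB97M-V/def2-TZVP//B3LYP-D3(BJ)/def2-SVP in the gas phase. The path has a single stage.

Back to the ends of the two new bonds, C3 with N8 and O6 with C5. On the computed path, at 100% of the stretch of the path in which the bonds change, the electronic energy at B3LYP-D3(BJ)/def2-SVP in the gas phase is 20.6 kcal/mol below the complex of the two partners, with C3-N8 at 1.46 Å (bond order 0.98), O6-C5 at 1.49 Å (0.85). At 100% of that stretch the path is not yet at its end: the energy there lies 3.3 kcal/mol above the minimum at the product end of the path. The step has a -23.9 kcal/mol reaction energy between the minima at the two ends of the path, in electronic energy at B3LYP-D3(BJ)/def2-SVP in the gas phase.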